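`C=CC[N+:3](=[CH2:9])[O-:7].C[C:4]#[C:5]Br`

I start with the bonds. C9-C4 forms. O7-C5 forms. Those are the two new bonds, and I can read them straight off the structures.

The first partner is `C=CC[N+:3](=[CH2:9])[O-:7]`. N3 carries a formal positive charge and is drawn with a double bond to the methylene carbon C9. O7 carries the formal negative charge and sits on N3. An allyl group hangs on N3 as well and takes no part in the change. The second partner is `C[C:4]#[C:5]Br`. C4 bears the methyl group, C5 bears the bromine, and a triple bond joins them.

The product is `C=CC[N:3]1[CH2:9][C:4](C)=[C:5](Br)[O:7]1`. I trace its ring atom by atom: N3, C9, C4, C5, O7, and back to N3. Both formal charges are gone. C9-N3 drops to a single bond. C4-C5 is drawn as a double bond in the product, with the methyl group and the bromine still on their own carbons.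

Now I write down what is open. How many stages does the path have? Where on it does the transition state lie? How far has each new bond come there? How high is the barrier?

Conventions come next, and I fix them once. For energies, unless something else is named, an energy here is an electronic energy at B3LYP-D3(BJ)/def2-SVP in the gas phase, and a barrier is counted from the complex of the two partners. For the bonds, bond orders are Wiberg bond orders in the IAO basis and charges are IAO charges.

I begin at the reactant end and look at the two gaps, the one between C9 and C4 and the one between O7 and C5. In the calculation, 2% into the stretch of the path in which the bonds change, the electronic energy at B3LYP-D3(BJ)/def2-SVP in the gas phase stands at 6.9 kcal/mol above the complex of the two partners; C9-C4 is 2.70 Å long (bond order 0.05), O7-C5 is 2.52 Å long (0.06).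

Next I ask about the shape of the whole path. Here the path has a single stage. That settles the count of saddle points I have to locate. The reacting atoms at that saddle point form a ring of five atoms.

Where does it lie? The computed path says that the transition state lies at 38% of the stretch of the path in which the bonds change. I take the verdict on its character as computed too: judged by how far the bond changes have come, the transition state is early.

What about the two new bonds at that point? By their bond orders, C9-C4 and O7-C5 are about equally far along at the transition state. I also want the midpoint of each bond. C9-C4 is half changed at 51% of the stretch of the path in which the bonds change. O7-C5 is half changed at 58% of that stretch.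

Now the height. The path's own level gives a barrier in electronic energy above the complex of the two partners at B3LYP-D3(BJ)/def2-SVP in the gas phase that comes to 14.4 kcal/mol. A single-point energy on the same geometries yields a barrier in electronic energy above the complex of the two partners at ωB97M-V/def2-TZVP//B3LYP-D3(BJ)/def2-SVP in the gas phase that comes to 17.6 kcal/mol.

What remains is the product end. I look again at the same two contacts, now as ring bonds, and at where the energy stands. Near the end of the stretch, 96% into the stretch of the path in which the bonds change, the electronic energy at B3LYP-D3(BJ)/def2-SVP in the gas phase stands at 33.5 kcal/mol below the complex of the two partners; C9-C4 is 1.57 Å long (bond order 0.94), O7-C5 is 1.49 Å long (0.95).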